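`C[N+:5](C)(C)[N-:7][C:8](=[O:1])[CH:3]1CCC1`

Three methyl groups sit on N5 in the reaction as drawn: `C[N+:5](C)(C)[N-:7][C:8](=[O:1])[CH:3]1CCC1>>C[N:5](C)C.C1C[CH:3]([N:7]=[C:8]=[O:1])C1`. As drawn, from left to right, this step is a Curtius-type rearrangement of an N-acyl aminimide, the carbon group passing from the acyl carbon to nitrogen as the tertiary amine leaves. In the reactant, N5 has a formal positive charge and its neighbour N7 a formal negative charge, and a single bond joins the two nitrogens. The other bond at N7 runs to the carbonyl carbon C8, which is double-bonded to O1. C8 is also joined to C3, a member of a four-membered all-carbon ring. C3 bears one hydrogen, and its two ring neighbours are methylene groups, linked to each other through a third methylene group. Two bonds break, N7-N5 and C3-C8, and one new bond forms, C3-N7. C8-N7 rises to a double bond, giving the chain of N7, C8 and O1 in the cyclobutyl isocyanate, where N7 now carries C3. N5 leaves with its three methyl groups as trimethylamine. Both products are drawn with zero formal charge on every atom. Barriers are told in electronic energy, at B3LYP-D3(BJ)/def2-SVP; the geometries are those optimised in the gas phase, and a solvent model enters by single-point energies on them; the zero of every barrier is the reactant at its lowest located minimum. This step's barrier is 31.5 kcal/mol in the gas phase and 34.5 kcal/mol in a conductor-like polarizable continuum model of toluene; that makes a shift of +3.0 kcal/mol. Among the steps counted for the class, 33 in all, a median shift of +2.9 kcal/mol is found, and a span of +2.3 kcal/mol to +3.2 kcal/mol for eight of ten; this step, itself counted, lies within that span. Turning to a further step of this class, the class's rule gives that step's barrier in the conductor-like model of toluene as the one in the gas phase plus 2.9 kcal/mol; the margin on that is 0.6 kcal/mol (so far does the span reach from its median); the margin tells how well the one medium's barrier can stand in for the other's, nothing on the continuum model's accuracy. This step's barrier by the rule is 31.5 kcal/mol plus 2.9 kcal/mol, which is 34.4 kcal/mol, beside 34.5 kcal/mol computed in the conductor-like model of toluene; the two lie 0.1 kcal/mol apart, inside the margin; the barrier in the gas phase, left as it is, lies 3.0 kcal/mol from the value computed in the conductor-like model of toluene.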